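Start with what you can read off the drawing, the groups on and next to the reacting atoms: `C[B:2](C)[CH2:7]/[CH:5]=[CH:1]/c1cccc(Cl)c1>>C[B:2](C)[C@H:1](c1cccc(Cl)c1)[CH:5]=[CH2:7]`. The step drawn here, read from left to right, is a 1,3-borotropic shift of an allylboron compound.

What does boron carry in the reactant? B2 bears two methyl groups and the methylene carbon C7, three carbons in all, and nothing else. C7 carries two hydrogens and is joined by a single bond to C5. C5 is joined by a double bond to C1, and each of these two carbons carries one hydrogen. C1 also bears the aryl group, a benzene ring with a chlorine meta to the ring carbon attached to C1. So you have four reacting atoms: boron, and the three-carbon chain C7, C5, C1 with the aryl group on its end carbon.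

Which bonds have to change? Boron moves from one end of that chain to the other. B2-C1 forms, a new bond from boron to the carbon that holds the aryl group. B2-C7 breaks. C7-C5 rises to a double bond, and C5-C1 drops to a single bond.

What is new in the product? C1 now bears four different groups: boron, the aryl group, C5 and one hydrogen, and it is drawn as a stereocentre with one defined configuration. C5 and C7 form a vinyl group with C7 as its methylene end. The two methyl groups on B2 and the chlorine on the aryl ring stand in the product as they stood in the reactant.

Barriers from the reactant at its lowest located minimum, in electronic energy, in the gas phase, on geometries optimised at B3LYP-D3(BJ)/def2-SVP. From M06-2X/def2-TZVP to ωB97M-V/def2-TZVP this step's barrier goes from 12.1 kcal/mol to 13.4 kcal/mol: by +1.3 kcal/mol. Over 131 steps of the class, computed alike, that change has a median of +1.5 kcal/mol; its middle eight tenths run from +1.2 kcal/mol to +1.8 kcal/mol: this step lies inside that span. A next step of this class computed alike: its barrier at M06-2X/def2-TZVP plus the class's median, give or take 0.3 kcal/mol, is what to expect at ωB97M-V/def2-TZVP: it held in eight of ten or more of these steps. For this step too the sum came within the allowance: 13.6 kcal/mol, 0.2 kcal/mol from its barrier at ωB97M-V/def2-TZVP; taken as it is, the barrier at M06-2X/def2-TZVP misses that at ωB97M-V/def2-TZVP by 1.3 kcal/mol; this step is one of the 131 steps counted.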